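`CC(C)C[C:1]1=[C:4](C)[CH2:2][C:9](=[O:6])[CH2:8]1`

C8-C9 and C2-C9 are the two bonds that have to break in `CC(C)C[C:1]1=[C:4](C)[CH2:2][C:9](=[O:6])[CH2:8]1>>CC(C)C[C:1]([C:4](C)=[CH2:2])=[CH2:8].[C-:9]#[O+:6]`. As drawn, from left to right, this step is a cheletropic loss of carbon monoxide from a cyclic ketone to a diene. The reactant is a five-membered cyclic ketone with one carbon-carbon double bond in its ring. C9 is the carbonyl carbon, carrying O6, and its two carbon neighbours are the methylene carbons C2 and C8, each bearing two hydrogens. C1 and C4 are the alkene carbons: C1 carries an isobutyl group and is bonded to C8, while C4 carries a methyl group and is bonded to C2. The product side holds two separate molecules. One is carbon monoxide, made up of C9 and O6, with a negative formal charge on C9 and a positive formal charge on O6. The other is an open-chain diene whose four-carbon backbone runs C8, C1, C4, C2, with both substituents on the inner carbons C1 and C4. The drawing has no bond between atoms that were unbonded in the reactant. C8-C1 rises to a double bond, and C4-C2 rises to a double bond. C1-C4 drops to a single bond, and C9-O6 rises to a triple bond. The energies are electronic, in the gas phase; both levels are run on one set of geometries, from B3LYP-D3(BJ)/def2-SVP; by reaction energy is meant the difference between the separate, relaxed molecules of the two sides. The reaction energy of this step is 29.7 kcal/mol at B3LYP/def2-SVP, 32.5 kcal/mol at B3LYP-D3(BJ)/def2-SVP, a shift of +2.8 kcal/mol. In this class, with 454 steps counted, the shift has a median of +3.7 kcal/mol, eight of ten from +2.7 kcal/mol to +4.2 kcal/mol; this step, one of those counted, lies inside that span. With a further step of this class in hand, the class's rule gives that step's reaction energy at B3LYP-D3(BJ)/def2-SVP as the one at B3LYP/def2-SVP plus 3.7 kcal/mol, give or take 1.0 kcal/mol, as far as that span reaches from the median; the margin is on the shift between the two levels alone, not on how accurate either level is. For this step the rule yields 29.7 kcal/mol plus 3.7 kcal/mol, that is 33.4 kcal/mol; the value computed at B3LYP-D3(BJ)/def2-SVP is 32.5 kcal/mol; the two values lie 0.9 kcal/mol apart, inside the margin. This step's reaction energy is better taken from ωB97M-V/def2-TZVP, which on the same geometries gives +27.0 kcal/mol.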